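As a synthetic chemist I look at a drawing for what has to be made and what has to go, so start with the open chain at the reactant end of the path, atom by atom: `C[C:5]#[N+:2][N-:3][CH:4]=[O:9]`. A methyl group stands on C5. C5 is tied to N2 by a triple bond, N2 carries the formal plus charge, and the next atom along, N3, carries the formal minus charge. N3 is bonded to C4, a carbon with one hydrogen on it, and C4 has a double bond to O9. That makes a chain of five atoms from C5 to O9, with no ring anywhere in the drawing.

Written as one line, the change is `C[C:5]#[N+:2][N-:3][CH:4]=[O:9]>>C[c:5]1[n:2][n:3][cH:4][o:9]1`. As drawn, from left to right, this step is a ring closure of an N-acyl nitrile imine to a 1,3,4-oxadiazole.

The same five atoms now make a five-membered ring, with the methyl group still on C5. One new bond is drawn, and it is C5-O9. N2 and N3 lie between C4 and C5, so closing the chain through O9 puts the two nitrogens side by side in the ring, with O9 opposite them. Drawn with alternating bonds, N3-C4 rises to a double bond and C4-O9 drops to a single bond. C5-N2, a triple bond in the chain, is a ring bond in the product. The formal charges on N2 and N3 are gone from the drawing, and the atoms are the same on both sides.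

Two conventions for what comes next. By bond order is meant the Wiberg bond order in the IAO basis. Energies are given in electronic energy at B3LYP-D3(BJ)/def2-SVP in the gas phase, unless something else is named, and a barrier is counted from the minimum at the reactant end of the path.

The path runs in one stage. Where does the transition state lie? The transition state lies at 24% of the stretch of the path in which the bonds change. Now look at C5 and O9, the two atoms that the new bond joins. 24% into the stretch of the path in which the bonds change, the electronic energy at B3LYP-D3(BJ)/def2-SVP in the gas phase stands at 7.0 kcal/mol above the minimum at the reactant end of the path; C5-O9 is 2.33 Å long (bond order 0.21).

How high is the barrier in this step? The calculation gives a 7.0 kcal/mol barrier in electronic energy above the minimum at the reactant end of the path at B3LYP-D3(BJ)/def2-SVP in the gas phase, and beside it stands a 4.7 kcal/mol barrier in electronic energy above the minimum at the reactant end of the path at ωB97M-V/def2-TZVP//B3LYP-D3(BJ)/def2-SVP in the gas phase.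

How far has the bond change come at the transition state? Judged by how far the bond change has come at the transition state, 15% (under 40% early, over 60% late), the transition state is early; the per cent of the stretch says where it lies on the way, which is another measure. At which place on the path is the change in C5-O9 through its midpoint? C5-O9 reaches half of its change at 61% of the stretch of the path in which the bonds change.

Take C5-O9 again, the bond that closes the ring. 97% into the stretch of the path in which the bonds change, the electronic energy at B3LYP-D3(BJ)/def2-SVP in the gas phase stands at 26.0 kcal/mol below the minimum at the reactant end of the path; C5-O9 is 1.47 Å long (bond order 1.00). At 97% of that stretch the path is not yet at its end: the energy there lies 5.5 kcal/mol above the minimum at the product end of the path. The calculation finds a reaction energy of -31.5 kcal/mol in electronic energy between the minima at the two ends of the path at B3LYP-D3(BJ)/def2-SVP in the gas phase. B3LYP-D3(BJ)/def2-SVP puts this step's reaction energy too high: on the same geometries ωB97M-V/def2-TZVP gives -40.3 kcal/mol.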